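The step as drawn: `c1c2cccc(C[N:8]3[CH2:9][C@H](O)[C@@H]([C@H]3CO)O)c2nc(Cl)c1.c12C(=O)[N:3]([O:7])C(=O)c2cccc1>>c12c(nc(Cl)cc1)c(ccc2)C[N:8]1[C@@H]([C@H]([C@H]([CH:9]1)O)O)CO.c1ccc2C(=O)[N:3]([OH:7])C(c2c1)=O`. The substrate has a five-membered ring holding one nitrogen, with two hydroxyl groups and a hydroxymethyl group on its carbons. C9 is the ring methylene carbon that carries H9. One neighbour of C9 is a ring carbon with a hydroxyl group, and the other is N8. Besides C9, N8 is bonded to the ring carbon with the hydroxymethyl group and to a methylene group on the chloroquinoline unit. In the phthalimide oxyl, O7 is the radical oxygen, bonded to N3, and N3 sits between two carbonyl groups. In the products, C9 is a radical carbon with one hydrogen, and O7 carries the former H9.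

The reaction is a hydrogen atom transfer to the phthalimide N-oxyl radical. H9-O7 forms and C9-H9 breaks. C9-N8 and N3-O7 are drawn as single bonds on both sides, and their lengths are open questions as well.

What do the two bonds to H9 look like at the transition state? The computed structures have C9-H9 measuring 1.11 Å at the path's start. The saddle point shows an H9-O7 separation of 1.48 Å and C9-H9 at 1.19 Å. The new bond comes out with H9-O7 measuring 1.00 Å at the end of the path.

What about the two neighbouring bonds? Around C9, the optimised structures have C9-N8 of length 1.45 Å at the path's start, C9-N8 measuring 1.40 Å at the saddle and C9-N8 measuring 1.37 Å at the path's end. On the oxyl side, they have N3-O7 at 1.25 Å at the reactant end, N3-O7 measuring 1.31 Å at the saddle and N3-O7 measuring 1.36 Å at the path's end.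

How high is the barrier, and does the product side lie above or below the reactant side? For the energies, the scale is gas-phase electronic energy, from the two partners' complex. The origin of both geometries and energies is OrbMol v2, which is a neural network potential. The potential was trained to match ωB97M-V with def2-TZVPD. The electronic energies were corrected by a small network trained on like steps at the potential's target DFT level. This step has a 10.6 kcal/mol barrier. It comes with a 0.5 kcal/mol reaction energy, between the two end minima, where the products lie together as one complex. A single arrangement and conformer of the partners was followed, and a lower one is not ruled out. Zero-point energy is left out of the electronic energies, while a hydrogen moves in this step.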